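In `C/[N+:8]([CH2-:5])=[CH:7]/C#N.O=[N+]([O-])[CH:9]=[CH2:2]>>C[N:8]1[CH2:5][C@@H:9]([N+](=O)[O-])[CH2:2][C@@H:7]1C#N` a cyano group sits on C7, a methyl group on N8 and a nitro group on C9, while C5 and C2 carry hydrogen atoms alone. The step drawn here, read from left to right, is a 1,3-dipolar cycloaddition of an azomethine ylide to an alkene. The ylide is an open chain of three atoms, C5, N8 and C7. As drawn, N8 bears a positive formal charge and C5 a negative one; C5 is a methylene end, N8 holds a double bond to C7, and C7 carries one hydrogen beside its cyano group. The alkene is nitroethene, with its double bond between C9 and C2: C9 holds the nitro group and one hydrogen, and C2 is a methylene end with two hydrogens. Two bonds form in this step, and they join the two ends of the ylide to the two alkene carbons. C7-C2 forms between the cyano-bearing carbon and the methylene end of the alkene. C5-C9 forms between the methylene end of the ylide and the nitro-bearing carbon. C2-C9 drops to a single bond, and so does N8-C7. What is new in the product is a saturated five-membered ring of N8, C5, C9, C2 and C7, with N8 as a neutral amine nitrogen that keeps its methyl group. C9 and C7 are now stereocentres, each with one hydrogen: C9 holds the nitro group and C7 the cyano group, with C2 as the one ring carbon between them. Counted from the complex of the two partners: electronic energies, gas phase, geometries from B3LYP-D3(BJ)/def2-SVP throughout. The two molecules first bind to a complex that lies 4.4 kcal/mol below them at B3LYP/def2-SVP; the saddle point lies above that complex and 1.4 kcal/mol below the separated molecules: hence the barriers here count from the complex. Keep basis-set superposition in mind: with a double-zeta basis, partners that sit close use each other's basis functions, so the complex and the saddle point both come out a few kcal/mol too low relative to the separated molecules. From B3LYP/def2-SVP to B3LYP-D3(BJ)/def2-SVP this step's barrier goes from 3.0 kcal/mol to 1.8 kcal/mol: by -1.2 kcal/mol. The class's own record, 308 steps computed alike: a median move of -2.1 kcal/mol, eight of ten from -3.2 kcal/mol to -1.3 kcal/mol: this step lies over the upper end of that span. For a next step of this class computed alike: add the class's median to the barrier at B3LYP/def2-SVP and allow for 1.1 kcal/mol: in eight of ten or more of these steps the sum lay that near the barrier at B3LYP-D3(BJ)/def2-SVP. For this step the sum is 0.9 kcal/mol and the barrier at B3LYP-D3(BJ)/def2-SVP 1.8 kcal/mol: 0.9 kcal/mol apart, within the allowance; that allowance is the span's longer side: a step can lie beyond the nearer end of the span and within the allowance; with nothing added the two barriers lie 1.2 kcal/mol apart; this step is itself among the 308 steps counted.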